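`CO[C:8]1=[C:3](Cl)[CH2:1][O:4][C:2](=O)[CH2:7]1>>CO[C:8]([C:3](Cl)=[CH2:1])=[CH2:7].O=[C:2]=[O:4]`

`C[C:8]1=[C:3](Cl)[CH2:1][O:4][C:2](=O)[CH2:7]1>>C[C:8]([C:3](Cl)=[CH2:1])=[CH2:7].O=[C:2]=[O:4]`

Read from left to right, both reactions drawn here are of one class: each is a retro-hetero-Diels-Alder loss of carbon dioxide from a 3,6-dihydro-2-pyranone to a diene.

The single change between the two structures is the group on C8: methoxy in the methoxy member, methyl in the methyl member. Everything else in the drawings is shared. Each reactant is a six-membered cyclic ester. Walking round the ring: C1 is a methylene joined to the ring oxygen O4; O4 is joined to the carbonyl carbon C2; C2 is joined to a second methylene, C7; C7 is joined to C8; C8 carries the double bond to C3; C3 bears a chlorine and is joined to C1. In both members two bonds break, C7-C2 and C1-O4, and none forms. C7-C8 rises to a double bond, C3-C1 rises to a double bond, O4-C2 rises to a double bond, and C8-C3 drops to a single bond. The varied group sits on C8, which holds neither breaking bond; C8 is next to C7, one end of the breaking C7-C2 bond. The products are carbon dioxide, built from C2, O4 and the carbonyl oxygen, and an open-chain diene: methylene ends C7 and C1, C8 with its methoxy or methyl group, C3 with its chlorine.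

Electronic energy and the gas phase apply to every barrier here; either member's barrier starts from the reactant at its lowest located minimum; at 1.0 kcal/mol or less a gap counts as too close to call; the geometries come from B3LYP-D3(BJ)/def2-SVP for both levels.

At B3LYP-D3(BJ)/def2-SVP one finds a barrier of 32.5 kcal/mol for the methoxy member and of 41.3 kcal/mol for the methyl member; the gap is 8.8 kcal/mol, and the lower barrier is the methoxy member's.

The methoxy member comes to a barrier of 28.6 kcal/mol at B3LYP-D3(BJ)/def2-TZVP, the methyl member to one of 38.1 kcal/mol; between the two lies a gap of 9.5 kcal/mol, the methoxy member being the lower.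

Going from B3LYP-D3(BJ)/def2-SVP to B3LYP-D3(BJ)/def2-TZVP, the barrier of the methoxy member moves by -3.9 kcal/mol, that of the methyl member by -3.2 kcal/mol; the gap between the two, counted as the methyl member's barrier less the methoxy member's, changes from +8.8 kcal/mol to +9.5 kcal/mol, by 0.7 kcal/mol.

Among 387 counted pairs that 306 reactions of the class form, a single barrier moves by a median of 3.0 kcal/mol, the gap of a pair by a median of 0.4 kcal/mol, signs left aside; eight of ten gaps stay within 0.8 kcal/mol; among the 267 pairs with a called gap at B3LYP-D3(BJ)/def2-SVP the order is the same at B3LYP-D3(BJ)/def2-TZVP for 244, the other way round for none and too close to call for 23; this pair is among those counted.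

If a further pair of this class is in question, the gap at B3LYP-D3(BJ)/def2-SVP stands for the gap at B3LYP-D3(BJ)/def2-TZVP, give or take 0.8 kcal/mol in eight cases of ten; against a gap's 0.4 kcal/mol, a barrier's own median move is 3.0 kcal/mol: twice as much or more; none of these numbers says how accurate either level is.

The gap of this pair moves by 0.7 kcal/mol, which lies within the 0.8 kcal/mol that covers eight cases of ten; and the order stands: the lower barrier is the methoxy member's at B3LYP-D3(BJ)/def2-SVP and at B3LYP-D3(BJ)/def2-TZVP.

How often such an estimate holds was counted on some computed cases of the class; for further cases it may hold less often.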